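`CC[C@@:3]1(c2cccc(C#N)c2)[CH2:2][C:6](=O)[O:9]1>>CC[C:3](c1cccc(C#N)c1)=[CH2:2].O=[C:6]=[O:9]`

`CC[C@@:3]1(C2CC2)[CH2:2][C:6](=O)[O:9]1>>CC[C:3](C1CC1)=[CH2:2].O=[C:6]=[O:9]`

One class holds both reactions shown: taken from left to right as drawn, either one is a loss of carbon dioxide from a beta-lactone ([2+2] cycloreversion to an alkene).

The single change between the two reactions is the group on C3: the 3-cyanophenyl member carries a 3-cyanophenyl group there, the cyclopropyl member a cyclopropyl group. Each left-hand side is one molecule with a four-membered lactone ring. Around that ring, C3 is bonded to C2 and O9, and the carbonyl carbon C6 stands between C2 and O9. C3 also bears an ethyl group and is a stereocentre on this side. Each right-hand side is two molecules: carbon dioxide, which holds C6 and O9, and an alkene, which holds C2 and C3 with C2 as its methylene end. Two bonds break, the same in both members: C2-C6 and C3-O9. C2-C3 rises to a double bond, and O9-C6 rises to a double bond. The changed group stands directly on an atom whose bonds change: on the left-hand side on the ring atom C3, on the right-hand side on C3 as a carbon of the new double bond. The 3-cyanophenyl group is a benzene ring bonded to that atom through one ring carbon. Its cyano group stands further off, on a meta carbon of the ring. The cyclopropyl group is a three-membered carbon ring, bonded to the same atom through one of its carbons.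

The four reaction energies are electronic energies, computed for the gas phase; two reaction energies within 1.0 kcal/mol of each other are too close to call; otherwise the more negative one is named as the lower; structures are not part of the comparison: reactants and products are those optimised at B3LYP-D3(BJ)/def2-SVP for both levels; either member's reaction energy is a difference between the separate, relaxed molecules of the two sides: right-hand side less left-hand side.

At B3LYP-D3(BJ)/def2-SVP, -7.8 kcal/mol is computed as the reaction energy of the 3-cyanophenyl member, -4.7 kcal/mol as that of the cyclopropyl member; the difference comes to 3.1 kcal/mol, and the lower value belongs to the 3-cyanophenyl member.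

Taken at B3LYP-D3(BJ)/def2-TZVP, the reaction energy is -13.9 kcal/mol in the 3-cyanophenyl member's case and -11.0 kcal/mol in the cyclopropyl member's: a difference of 2.9 kcal/mol, and the 3-cyanophenyl member lies lower.

Subtracting the 3-cyanophenyl member's reaction energy from the cyclopropyl member's gives the energy of a formal exchange: the cyclopropyl member's reaction forwards, the 3-cyanophenyl member's backwards.

On going from B3LYP-D3(BJ)/def2-SVP to B3LYP-D3(BJ)/def2-TZVP the reaction energy of the 3-cyanophenyl member shifts by -6.1 kcal/mol, the one of the cyclopropyl member by -6.3 kcal/mol; the difference was +3.1 kcal/mol and becomes +2.9 kcal/mol: a change of 0.2 kcal/mol.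

In this class, where 196 pairs of 106 reactions are counted, the median sizes are 5.7 kcal/mol for the shift of a reaction energy and 0.3 kcal/mol for the change of a difference; in eight pairs out of ten the change stays at 0.6 kcal/mol or less; 140 pairs can be ranked at B3LYP-D3(BJ)/def2-SVP, and at B3LYP-D3(BJ)/def2-TZVP the ranking is unchanged in 133, reversed in none and lost, as too close, in 7; that count includes this pair.

In the case of one more pair from this class, the difference at B3LYP-D3(BJ)/def2-SVP serves as the estimate at B3LYP-D3(BJ)/def2-TZVP, to within 0.6 kcal/mol eight times out of ten; of the 140 ranked pairs the ranking survives in 133; one reaction energy alone shifts by 5.7 kcal/mol in the median, at least double the 0.3 kcal/mol of a difference; agreement between the two settings is counted; the accuracy of either level is a separate matter.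

Carried over unchanged, this pair's difference would be off by 0.2 kcal/mol, within the 0.6 kcal/mol allowed; at B3LYP-D3(BJ)/def2-SVP as at B3LYP-D3(BJ)/def2-TZVP, the lower reaction energy belongs to the 3-cyanophenyl member.

How often such an estimate holds was counted on some computed cases of the class; for further cases it may hold less often.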